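Start with what the drawing alone gives. The diene `[CH2:6]=[CH:7][C:8](=[CH2:1])C` carries a methyl group on C8, next to the methylene end C1; its other methylene end is C6, joined to C7. The partner `[CH2:4]=[C:9](Br)C=O` has a bromine atom and an aldehyde group on C9, while C4 is a bare methylene end. In the labelled reaction `C[C:8]([CH:7]=[CH2:6])=[CH2:1].O=C[C:9](Br)=[CH2:4]>>C[C:8]1=[CH:7][CH2:6][CH2:4][C@@:9](Br)(C=O)[CH2:1]1` two new bonds appear: C6-C4 forms and C1-C9 forms. C7-C8 rises to a double bond. C6-C7 drops to a single bond, C8-C1 drops to a single bond, and C4-C9 drops to a single bond. The product `C[C:8]1=[CH:7][CH2:6][CH2:4][C@@:9](Br)(C=O)[CH2:1]1` has a carbon ring of six members as drawn, with bromine and the aldehyde group on C9.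

What has to be known about the saddle point before any energy is quoted? Its shape and where its geometry comes from. At the saddle point the reacting atoms form a ring of six atoms, endo, with the diene s-cis. That structure and the minima on both sides were optimised at B3LYP-D3(BJ)/def2-SVP in the gas phase; every other level named below is a single point on those geometries.

How high is the barrier, and how far does the answer depend on the level that is asked? A convention comes before any number: what follows is electronic energy at B3LYP-D3(BJ)/def2-SVP in the gas phase wherever nothing else is named, with each barrier counted from the separated molecules.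

Take the basis sets in turn while the functional stays. For the Pople basis, set against B3LYP-D3(BJ)/def2-SVP, B3LYP-D3(BJ)/6-31G(d)//B3LYP-D3(BJ)/def2-SVP moves the barrier, counted from the separated molecules, by 0.5 kcal/mol, which counts as about the same, both in electronic energy in the gas phase. For the triple-zeta basis, set against B3LYP-D3(BJ)/def2-SVP, B3LYP-D3(BJ)/def2-TZVP//B3LYP-D3(BJ)/def2-SVP raises the barrier, counted from the separated molecules, by 4.3 kcal/mol, both in electronic energy in the gas phase.

Now the other functionals, with the basis of the geometry kept. What does each do to the same saddle point? In one case, set against B3LYP-D3(BJ)/def2-SVP, PBE0-D3(BJ)/def2-SVP//B3LYP-D3(BJ)/def2-SVP lowers the barrier, counted from the separated molecules, by 1.9 kcal/mol, both in electronic energy in the gas phase. In the other, set against B3LYP-D3(BJ)/def2-SVP, ωB97X-D/def2-SVP//B3LYP-D3(BJ)/def2-SVP raises the barrier, counted from the separated molecules, by 4.2 kcal/mol, both in electronic energy in the gas phase.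

Which barriers stand behind these shifts? In the same order of levels, with the saddle point and the minima on both sides kept as optimised at B3LYP-D3(BJ)/def2-SVP, the barrier in electronic energy above the separated molecules in the gas phase comes to 6.9 kcal/mol at B3LYP-D3(BJ)/def2-SVP, 6.4 kcal/mol at B3LYP-D3(BJ)/6-31G(d), 11.2 kcal/mol at B3LYP-D3(BJ)/def2-TZVP, 5.0 kcal/mol at PBE0-D3(BJ)/def2-SVP and 11.1 kcal/mol at ωB97X-D/def2-SVP.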